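In `FC(F)[c:9]1nc[cH:5][n:6][n:2]1` the six-membered ring holds three nitrogen atoms, and two of them, N2 and N6, are bonded to each other. Ring carbon C9 carries the difluoromethyl group and is bonded to N2; ring carbon C5 carries a hydrogen and is bonded to N6. In `COc1ccc([C:7]#[CH:4])cc1` the alkyne carbon C7 carries the aryl ring with its para methoxy group, and the alkyne carbon C4 carries a hydrogen. The step as drawn is `FC(F)[c:9]1nc[cH:5][n:6][n:2]1.COc1ccc([C:7]#[CH:4])cc1>>COc1ccc(-[c:7]2[c:9](C(F)F)nc[cH:5][cH:4]2)cc1.[N:6]#[N:2]`. Two bonds form, C9-C7 and C5-C4, and two break, C9-N2 and N6-C5. The pair N2 and N6 leaves the ring as dinitrogen. What remains is a new six-membered ring with one nitrogen atom. In it C7 and C9 are neighbours, so the aryl ring and the difluoromethyl group stand on adjacent carbons, and C4 and C5, each with its hydrogen, are neighbours as well.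

As drawn, from left to right, this step is a Diels-Alder reaction of a triazine or pyridazine with an alkyne in which dinitrogen leaves in the same kinetic step. From the saddle point the path followed at this level leads down to the aromatic ring and dinitrogen and passes the bicyclic adduct's geometry without stopping at a minimum.

The saddle point and the minima on both sides were optimised at B3LYP-D3(BJ)/def2-SVP in gas phase; PBE0-D3(BJ)/def2-TZVP and ωB97X-D/def2-SVP enter as single points on those structures. How high is the barrier to this step, and how far does its value differ from level to level? What does the energy of the whole step come to at each of them? What follows is electronic energy at B3LYP-D3(BJ)/def2-SVP in the gas phase, with each barrier counted from the separated molecules, wherever nothing else is named.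

Reaching the saddle point costs a barrier of 16.7 kcal/mol at B3LYP-D3(BJ)/def2-SVP in the gas phase, in electronic energy, above the separated molecules. Single-point energies on the saddle point and the minima give a barrier of 17.7 kcal/mol at PBE0-D3(BJ)/def2-TZVP//B3LYP-D3(BJ)/def2-SVP in the gas phase, in electronic energy, above the separated molecules. A second set of single-point energies gives a barrier of 21.1 kcal/mol at ωB97X-D/def2-SVP//B3LYP-D3(BJ)/def2-SVP in the gas phase, in electronic energy, above the separated molecules.

Now the whole step, from the two reactants to the new ring and dinitrogen. The calculation assigns it a -99.9 kcal/mol reaction energy at B3LYP-D3(BJ)/def2-SVP in the gas phase, in electronic energy, between the separate, relaxed molecules of the two sides. The first set of single points yields a -98.3 kcal/mol reaction energy at PBE0-D3(BJ)/def2-TZVP//B3LYP-D3(BJ)/def2-SVP in the gas phase, in electronic energy, between the separate, relaxed molecules of the two sides. The second set yields a -101.9 kcal/mol reaction energy at ωB97X-D/def2-SVP//B3LYP-D3(BJ)/def2-SVP in the gas phase, in electronic energy, between the separate, relaxed molecules of the two sides.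

There remains the distance of each barrier from the value at the geometry's own level, taken in the same order as before. With B3LYP-D3(BJ)/def2-SVP as the reference, PBE0-D3(BJ)/def2-TZVP//B3LYP-D3(BJ)/def2-SVP moves the barrier, counted from the separated molecules, by no more than 1.0 kcal/mol, in electronic energy in the gas phase: the two values count as about the same. With B3LYP-D3(BJ)/def2-SVP as the reference, ωB97X-D/def2-SVP//B3LYP-D3(BJ)/def2-SVP gives a barrier, counted from the separated molecules, that is 4.4 kcal/mol higher, in electronic energy in the gas phase.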